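A: Start with the drawing. `C[C@H]1C=C(c2cccc([N+](=O)[O-])c2)CC1=O` is a five-membered ring ketone. With atom labels it is `C[C@H:1]1[CH:4]=[C:9](c2cccc([N+](=O)[O-])c2)[CH2:3][C:8]1=[O:7]`. The carbonyl carbon is C8, with O7 on it. Its two ring neighbours are C1, which bears a methyl group and a hydrogen, and C3, a methylene carbon. The ring double bond joins C4 to C9, and C9 carries the nitrophenyl group.

B: What has to change for carbon monoxide to leave?

A: C1-C8 and C3-C8 break, and C8 departs with O7. C1-C4 rises to a double bond, C9-C3 rises to a double bond, C8-O7 rises to a triple bond, and C4-C9 drops to a single bond. What stays behind is a diene with the nitrophenyl group on C9.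

B: Both paths break the same bonds, then. Where is the fork?

A: At the geometry of the new C1-C4 double bond. One path gives the E-alkene `[CH2:3]=[C:9](/[CH:4]=[CH:1]/C)c1cccc([N+](=O)[O-])c1`, the other the Z-alkene `[CH2:3]=[C:9](/[CH:4]=[CH:1]\C)c1cccc([N+](=O)[O-])c1`. Their drawn reactants, `C[C@H:1]1[CH:4]=[C:9](c2cccc([N+](=O)[O-])c2)[CH2:3][C:8]1=[O:7]` and `C[C@@H:1]1[CH:4]=[C:9](c2cccc([N+](=O)[O-])c2)[CH2:3][C:8]1=[O:7]`, are mirror images, and either enantiomer can take either path.

B: What would the structures alone lead one to think?

A: The forecaster mistakenly reasoned that C1 and C3 would turn in the same sense while the ring opened, whereas thermal loss of carbon monoxide from such a ring is disrotatory and turns them in opposite senses. It reasoned that the methyl group on C1 would swing outward on the way to the E-alkene and inward on the way to the Z-alkene. It thought that the inward methyl would press against the forming diene and, mistakenly, against the nitrophenyl ring on C9, which points away from that methyl as the ketone ring opens. The forecaster expected that the E-alkene path would have the lower barrier. It expected a gap characteristic of a methyl group turning outward rather than inward.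

B: Now the energies.

A: What follows is electronic energy at ωB97M-V/def2-TZVP on geometries from B3LYP-D3(BJ)/def2-SVP in the gas phase wherever nothing else is named, with each barrier counted from the reactant at its lowest located minimum. For the two barriers, the blind forecast that the E-alkene path would have the lower barrier holds: the barrier in electronic energy above the reactant at its lowest located minimum at ωB97M-V/def2-TZVP//B3LYP-D3(BJ)/def2-SVP in the gas phase on the Z-alkene path, 60.0 kcal/mol, is higher than that on the E-alkene path, 54.6 kcal/mol.

B: And the size of the gap?

A: The blind forecast of 4.0 kcal/mol for the gap by which the E-alkene path would lie below the other, both barriers taken in electronic energy above the reactant at its lowest located minimum at ωB97M-V/def2-TZVP//B3LYP-D3(BJ)/def2-SVP in the gas phase, came out 1.4 kcal/mol too small, which counts as a hit.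

B: What is the computed gap itself?

A: The barrier in electronic energy above the reactant at its lowest located minimum at ωB97M-V/def2-TZVP//B3LYP-D3(BJ)/def2-SVP in the gas phase of the Z-alkene path lies 5.4 kcal/mol above that of the E-alkene path. The E-alkene path is favoured over the Z-alkene path, of the paths computed.

B: How far have the bonds come at the two saddle points?

A: By bond order is meant the Wiberg bond order in the IAO basis, by charge the IAO charge, at B3LYP-D3(BJ)/def2-SVP. As for position along the path, the transition state is central in both paths. The two paths are about the same in the mean share of their change in bond order that the two breaking bonds have made, the charge on C1, the charge on C3 and the charge on C8, all at the transition state.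

B: Then what differs between them? How evenly do the two breaking bonds move on each path?

A: The synchronicity at the E-alkene transition state, 0.93, is smaller than that at the Z-alkene transition state, 1.00. On the Z-alkene path, C3-C8 and C1-C8 are about equally far along at the Z-alkene transition state.

B: What about the overall energy of each step?

A: The reaction energy in electronic energy between the separate, relaxed molecules of the two sides at ωB97M-V/def2-TZVP//B3LYP-D3(BJ)/def2-SVP in the gas phase on the E-alkene path, 24.5 kcal/mol, is lower than that on the Z-alkene path, 26.8 kcal/mol.

B: And the barriers from the method that gave the geometries?

A: The barrier in electronic energy above the reactant at its lowest located minimum at B3LYP-D3(BJ)/def2-SVP in the gas phase on the Z-alkene path, 57.7 kcal/mol, is higher than that on the E-alkene path, 52.6 kcal/mol.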